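Notes for later, the two reactions: `CCC(=O)[C@H:6]1[CH2:3][C:7](C(F)(F)F)=[N:5]1>>CCC(=O)/[CH:6]=[N:5]/[C:7](C(F)(F)F)=[CH2:3]` and `FC(F)(F)[C:7]1=[N:5][C@H:6](c2ccccn2)[CH2:3]1>>FC(F)(F)[C:7](/[N:5]=[CH:6]/c1ccccn1)=[CH2:3]`.

The two reactions shown share their class: either one, taken from left to right as drawn, is a four-electron ring opening of a 1-azetine.

Same core in the propanoyl member and the 2-pyridyl member: the left-hand side of each is a four-membered ring bearing a trifluoromethyl group. Ring atoms, in order: C3 is a methylene carbon bonded to C7 and C6; C7 carries the trifluoromethyl group and is doubly bonded to N5; N5 is singly bonded to C6; C6 carries one hydrogen and the varied group. The right-hand side of each is an open chain, with C3, C7, N5 and C6 in a row and C3 as the methylene end. Bond changes, identical for both members: C3-C6 breaks, so the ring is gone. C3-C7 rises to a double bond and N5-C6 rises to a double bond. C7-N5 drops to a single bond. Now the changed group. The propanoyl member has a propanoyl group on C6, attached through its carbonyl carbon. The 2-pyridyl member has a 2-pyridyl group there, attached through the ring carbon next to the ring nitrogen. On the left-hand side this group sits directly on C6, a ring atom whose bonds change. On the right-hand side it is still directly on C6, now the chain end doubly bonded to N5.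

A difference of 1.0 kcal/mol or less is too close to call; above that, the lower reaction energy is the more negative or less positive one; right-hand side less left-hand side, taken between the reactant and the product, each at its lowest located minimum: that is either member's reaction energy; gas phase and electronic energy are common to the four reaction energies; the same structures, those optimised at B3LYP-D3(BJ)/def2-SVP, are used at both levels. The propanoyl member's reaction energy at M06-2X/def2-TZVP amounts to -6.7 kcal/mol, the 2-pyridyl member's to -9.2 kcal/mol: the 2-pyridyl member is lower in reaction energy by 2.5 kcal/mol. At ωB97M-V/def2-TZVP the propanoyl member shows a reaction energy of -4.0 kcal/mol, the 2-pyridyl member one of -6.3 kcal/mol; the two differ by 2.3 kcal/mol, with the 2-pyridyl member the lower. On paper, the 2-pyridyl member's reaction forwards and the propanoyl member's backwards add up to an exchange, whose energy is the 2-pyridyl member's reaction energy less the propanoyl member's. As the level changes, the propanoyl member's reaction energy shifts by +2.7 kcal/mol, the 2-pyridyl member's by +2.9 kcal/mol; the difference was -2.5 kcal/mol and becomes -2.3 kcal/mol: a change of 0.2 kcal/mol. In this class, where 399 pairs of 336 reactions are counted, the median shift of a reaction energy is 2.1 kcal/mol in size, the median change of a difference 0.2 kcal/mol; eight in ten differences change by 0.6 kcal/mol or less; 296 pairs can be ranked at M06-2X/def2-TZVP, and at ωB97M-V/def2-TZVP the ranking is unchanged in 273, reversed in none and lost, as too close, in 23; this pair is part of that count. For a pair of the class that was not counted, carry the difference at M06-2X/def2-TZVP over unchanged; eight times out of ten the difference at ωB97M-V/def2-TZVP lies within 0.6 kcal/mol of that; in 273 of the 296 ranked pairs the lower member stays the same; one reaction energy alone shifts by 2.1 kcal/mol in the median, at least double the 0.2 kcal/mol of a difference; the counts compare one setting with the other and give no verdict on either level. Carried over unchanged, this pair's difference would be off by 0.2 kcal/mol, within the 0.6 kcal/mol allowed; the ranking is the same both times: the 2-pyridyl member lies lower at M06-2X/def2-TZVP and at ωB97M-V/def2-TZVP.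

How often such an estimate holds was counted on some computed cases of the class; for further cases it may hold less often.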